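Question: which bonds change when the cyclic carbonyl oxide drawn here passes to its product, and what does the calculation give for the saddle point of this step? In the reactant `CC1(C(=O)C(F)(F)F)CC[C:2](=[O+:3][O-:4])[CH2:9]C1`, C2 is a member of a six-membered carbon ring and carries a chain of two oxygens: C2 is double-bonded to O3, which bears the formal positive charge, and O3 is singly bonded to O4, which bears the formal negative charge. Next to C2 stands C9, a ring methylene carbon that holds H9 and one further hydrogen. The other ring neighbour of C2 is a methylene group too. The ring carbon opposite C2 bears a methyl group and a trifluoroacetyl group, and one further methylene group links it to C9. The step as drawn is `CC1(C(=O)C(F)(F)F)CC[C:2](=[O+:3][O-:4])[CH2:9]C1>>C[C@@]1(C(=O)C(F)(F)F)CC[C:2]([O:3][OH:4])=[CH:9]C1`. As drawn, from left to right, this step is a 1,4-shift of a hydrogen from the syn alkyl group of a carbonyl oxide to its end oxygen. Here the hydrogen is H9, the alkyl carbon is C9 and the end oxygen is O4. The bond H9-O4 forms and the bond H9-C9 breaks. C9-C2 rises to a double bond, and C2-O3 drops to a single bond. What is new in the product is a hydroperoxy group on a ring alkene carbon: C2 now bears O3, O4 bears the former H9, C9 bears one hydrogen, and both oxygens are formally neutral. In this class one molecule passes through the saddle point; its barriers here are measured from the reactant at its lowest located minimum, at B3LYP-D3(BJ)/def2-SVP, gas phase, on that level's own geometries and harmonic frequencies. At absolute zero the vibrations still hold energy, the zero-point energy; its change up to the saddle point corrects the electronic barrier. The correction of -2.7 kcal/mol carries this step's electronic barrier, 14.6 kcal/mol, to the barrier with zero-point energy, 11.9 kcal/mol. The corrections of 63 counted steps of the class have a median of -2.7 kcal/mol; four fifths lie from -3.1 kcal/mol to -2.4 kcal/mol; the step told here lies inside that range. The class's lesson for a further step: electronic barrier less 2.7 kcal/mol for the barrier with zero-point energy; a margin of 0.4 kcal/mol covered at least four in five counted steps. Applied here the rule yields 11.9 kcal/mol, the calculation 11.9 kcal/mol; that leaves 0.0 kcal/mol, which is inside the margin.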